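`C[C@@:4]12CC[C@@H:5]([N:2]=[N:6]1)[N:8]=[N:9]2>>C[C:4]1=[N:6][N:2]=[CH:5]CC1.[N:8]#[N:9]`

`C[C@@:4]12C[C@@H](C(=O)C(F)(F)F)[C@@H:5]([N:2]=[N:6]1)[N:8]=[N:9]2>>C[C:4]1=[N:6][N:2]=[CH:5][C@H](C(=O)C(F)(F)F)C1.[N:8]#[N:9]`

One class holds both reactions shown: taken from left to right as drawn, either one is a retro-Diels-Alder loss of dinitrogen from the bridged adduct of an azine and an alkene or allene.

The hydrogen member and the trifluoroacetyl member have the same frame on the left-hand side: one bridged molecule with two bridgehead carbons, C4 and C5. C4 carries a methyl group and C5 a hydrogen. Three bridges join these two carbons: the N2-N6 unit, the N8-N9 unit and a two-carbon chain. On the right-hand side of each reaction stand two molecules, a six-membered ring and dinitrogen. The dinitrogen is made of N8 and N9, and the ring holds C4, N6, N2, C5 and the two-carbon chain.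

Two bonds break, C4-N9 and N8-C5. C4-N6 rises to a double bond, and so does C5-N2. N2-N6 drops to a single bond. N9-N8 rises to a triple bond.

The one group that changes stands on the two-carbon chain, on the chain carbon bonded to C5. In the hydrogen member that carbon is a methylene carbon. In the trifluoroacetyl member a trifluoroacetyl group replaces one of its hydrogens. On the left-hand side the group is therefore next to the bridgehead C5, and on the right-hand side it is next to C5 as the ring carbon of the C5-N2 double bond. On both sides, one methylene carbon stands between the carbon bearing the group and C4.

Both reaction energies are defined alike: the difference between the separate, relaxed molecules of the two sides, with the left-hand side subtracted; reactants and products keep the structures optimised at B3LYP-D3(BJ)/def2-SVP, at whichever level their energy is computed; the four reaction energies are electronic energies, computed for the gas phase; lower means further towards the negative; at 1.0 kcal/mol or less apart, two reaction energies are too close to call.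

The hydrogen member has a reaction energy of -32.3 kcal/mol at B3LYP-D3(BJ)/def2-SVP, the trifluoroacetyl member one of -34.0 kcal/mol: the trifluoroacetyl member is lower in reaction energy by 1.7 kcal/mol.

At B3LYP-D3(BJ)/def2-TZVP the reaction energy of the hydrogen member is -37.3 kcal/mol and that of the trifluoroacetyl member -39.3 kcal/mol; the trifluoroacetyl member's reaction energy is the lower of the two, by 2.0 kcal/mol.

On paper, the trifluoroacetyl member's reaction forwards and the hydrogen member's backwards add up to an exchange, whose energy is the trifluoroacetyl member's reaction energy less the hydrogen member's.

The hydrogen member's reaction energy shifts by -5.0 kcal/mol between B3LYP-D3(BJ)/def2-SVP and B3LYP-D3(BJ)/def2-TZVP; the trifluoroacetyl member's shifts by -5.3 kcal/mol; that takes the difference from -1.7 kcal/mol to -2.0 kcal/mol: a change of 0.3 kcal/mol.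

From 385 reactions of this class 416 pairs were formed and counted: by size, reaction energies shift by 5.7 kcal/mol in the median and differences change by 0.2 kcal/mol; eight in ten differences change by no more than 0.5 kcal/mol; a lower member is named at B3LYP-D3(BJ)/def2-SVP in 191 pairs; at B3LYP-D3(BJ)/def2-TZVP that member stays lower in 182, gives way in none, and the call is too close in 9; this pair was itself counted for the class.

On a further pair from this class, the difference at B3LYP-D3(BJ)/def2-SVP serves as the estimate at B3LYP-D3(BJ)/def2-TZVP, to within 0.5 kcal/mol eight times out of ten; in 182 of the 191 ranked pairs the lower member stays the same; for a single reaction energy the median shift is 5.7 kcal/mol: at least twice a difference's 0.2 kcal/mol; whether either level is right in itself, these counts do not say.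

For this pair the rule is off by 0.3 kcal/mol, a miss within the 0.5 kcal/mol that covers eight pairs in ten; the trifluoroacetyl member stays the lower member, at B3LYP-D3(BJ)/def2-SVP and at B3LYP-D3(BJ)/def2-TZVP.

How often such an estimate holds was counted on some computed cases of the class; for further cases it may hold less often.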